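Start with the drawing: `C[N:6]=[N+:2]=[N-:5].N#CC[C:4]1=[CH:1]CCCC1>>C[N:6]1[N:2]=[N:5][C@H:1]2CCCC[C@@:4]12CC#N`. The azide nitrogen N6 carries a methyl group, and the end nitrogen N5 carries no group at all. On the alkene, the ring carbon C4 bears a cyanomethyl group, and C1 at the other end of the double bond bears one hydrogen. Two new bonds, N6-C4 and N5-C1, close a five-membered ring onto the six-membered carbon ring.

The second reaction uses `N#CC[N:6]=[N+:2]=[N-:5]` with the same alkene, `N#CCC1=CCCCC1`. The one change is the group on N6, where a cyanomethyl group replaces the methyl group. The change therefore sits directly on an atom that gains a bond, with the cyano group one carbon away from that atom.

The forecaster pictured the alkene as electron-rich by azide standards. It reasoned that the alkene's filled orbital would feed the azide's empty orbital, and that a better acceptor azide should have a lower barrier. A cyano group one carbon from N6 would draw electron density out of the azide chain. A methyl group should donate weakly instead. The forecaster expected the cyanomethyl member to have the lower barrier. The methylene between the cyano group and N6 should damp the pull. The forecaster judged the gap with that damping in mind.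

The level is ωB97M-V/def2-TZVP//B3LYP-D3(BJ)/def2-SVP in the gas phase, the energies are given in electronic energy and a barrier is counted from the separated molecules, unless something else is named. With the cyanomethyl group on N6, the barrier in electronic energy above the separated molecules at ωB97M-V/def2-TZVP//B3LYP-D3(BJ)/def2-SVP in the gas phase of the cyanomethyl member lies 2.6 kcal/mol below that of the methyl member. The blind forecast that the cyanomethyl member would have the lower barrier holds: the barrier in electronic energy above the separated molecules at ωB97M-V/def2-TZVP//B3LYP-D3(BJ)/def2-SVP in the gas phase for the cyanomethyl member, 17.8 kcal/mol, is lower than that for the methyl member, 20.4 kcal/mol. As for the size of that gap, the blind forecast of 1.5 kcal/mol for the gap by which the cyanomethyl member would lie below the other, both barriers taken in electronic energy above the separated molecules at ωB97M-V/def2-TZVP//B3LYP-D3(BJ)/def2-SVP in the gas phase, came out 1.1 kcal/mol too small, which counts as a hit.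

Now the transition state of each member. The group was changed on N6. The bond to look at is N6-C4, beside N5-C1. N5-C1 at the transition state of the methyl member, 2.09 Å, is shorter than N6-C4, 2.14 Å. Put the cyanomethyl group on N6 and N5-C1 at the transition state of the cyanomethyl member, 2.07 Å, is shorter than N6-C4, 2.17 Å.

A word on terms before the two bonds are compared across the pair: the bond orders are of Wiberg's kind, in the IAO basis, at B3LYP-D3(BJ)/def2-SVP. Setting the members side by side, the two members are about the same in the N6-C4 distance, the N5-C1 distance, the share of its change in bond order that N6-C4 has made and the share of its change in bond order that N5-C1 has made, all at the transition state. On where the saddle point sits along the path, the transition state is early in both members. Once the new ring has closed, the reaction energy in electronic energy between the separate, relaxed molecules of the two sides at ωB97M-V/def2-TZVP//B3LYP-D3(BJ)/def2-SVP in the gas phase for the methyl member, -31.6 kcal/mol, and that for the cyanomethyl member, -32.1 kcal/mol, are about the same.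

One more pair of barriers belongs beside these, from the method that supplied the geometries. The barrier in electronic energy above the separated molecules at B3LYP-D3(BJ)/def2-SVP in the gas phase for the cyanomethyl member, 10.6 kcal/mol, is lower than that for the methyl member, 13.9 kcal/mol.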